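The reaction as drawn is `O(Cc1ccc(OC)cc1)c1n[c:1]([Cl:7])nc(n1)N.n1ccc[n-:6]1>>O(C)c1ccc(cc1)COc1n[c:1](nc(N)n1)-[n:6]1cccn1.[Cl-:7]`. The forecaster thought that the three ring nitrogens should make C1 strongly electrophilic. The forecaster reasoned that the two nitrogens flanking C1 could take up the incoming negative charge. The amino and benzyloxy groups should blunt that electrophilicity somewhat and raise the barrier. The forecaster reasoned that chloride should be a far more stable anion than the pyrazolide, so the step should be clearly exothermic. An exothermic step should have a slightly early transition state. At that transition state the forming C1-N6 bond should be long, and C1-Cl7 should be stretched only slightly. The forecaster assumed that electrostatic attraction would hold the partners together before the attack. It reasoned that part of this attraction would have to be given up at the transition state. The forecaster concluded that the barrier should come from weighing this cost against an easy addition to the ring.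

The change drawn is an attack by an anion on a halogen-bearing aromatic carbon. Between the drawn sides C1-N6 forms and C1-Cl7 breaks. N6 is the anionic nitrogen of the pyrazolide, and the chlorine appears on the product side as chloride. The ring of the substrate also carries an amino group and an oxygen joined through a methylene to a methoxyphenyl ring.

OrbMol v2 (a neural network potential) provided both energies and geometries. Numbers mean gas-phase electronic energy, measured from the complex of the two partners.

How high is the barrier for the attack of N6 on C1? The calculation arrives at a barrier that comes to 5.9 kcal/mol. The blind forecast of 9.0 kcal/mol for the barrier lay 3.1 kcal/mol too high. For the step as a whole it has a reaction energy of -37.1 kcal/mol from the first minimum to the last, the products lying together as one complex. The start is one located arrangement of the partners, in one conformer, which need not be the lowest.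

What do the two changing bonds look like at the saddle point? GFN2-xTB supplied charges and Wiberg bond orders. The optimised saddle point carries C1-N6 with a bond order of 0.35 at the saddle and C1-Cl7 with a bond order of 0.90.

Turning to distances, the computed saddle point shows C1-N6 measuring 2.05 Å in the transition structure, and the product has C1-N6 at 1.40 Å at the end of the path. The blind forecast of 1.98 Å for C1-N6 in the transition structure proved 0.07 Å too short. For the carbon-chlorine bond, the reactant has C1-Cl7 at 1.74 Å in the path's first minimum and the saddle point has C1-Cl7 at 1.78 Å at the saddle point. The guess of 1.93 Å for C1-Cl7 came out 0.15 Å too long. The potential stands in for ωB97M-V with def2-TZVPD. To agree with DFT on similar steps, the energy of the saddle point was lowered by three tenths of a kcal/mol.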